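I have the step in front of me: `CCC1=C(C(=O)O)CC[C@H]1[OH:9].Cn1cc[n+:8]([C:1](C)=O)c1.CC(C)C(=O)[O-:7]>>CCC1=C(C(=O)O)CC[C@H]1[O:9][C:1](C)=O.CC(C)C(=O)[OH:7].Cn1cc[n:8]c1`.

O9-C1 has to form. H9-O7 has to form. C1-N8 has to break, and O9-H9 has to break. What happens here is an acyl transfer from an acyl imidazolium ion to an alcohol, with a carboxylate taking the proton.

What stands on these atoms? The ring of the substrate has five carbons. O9 is its hydroxyl oxygen, and H9 is the hydrogen on O9. The ring carbon that holds O9 is bonded to the alkene carbon bearing the ethyl group. The other alkene carbon bears the carboxylic acid group. C1 is the carbonyl carbon of the acetyl group, with its methyl group and its double-bonded oxygen. N8 is drawn as the cationic nitrogen of the methylimidazolium ring. O7 is drawn as the anionic oxygen of the isobutyrate.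

Four contacts matter, and I want each one measured. How long are they at the saddle point? How does each length compare with its length in the drawn molecules?

I begin with the two bonds that have to break. The calculation returns C1-N8 at 1.45 Å at the reactant end of the path and O9-H9 measuring 1.00 Å in the path's first minimum. I turn to the saddle point, with C1-N8 of length 1.52 Å in the transition state and O9-H9 measuring 1.22 Å at the saddle point. The two forming bonds there show O9-C1 of length 1.95 Å at the saddle and H9-O7 measuring 1.19 Å at the saddle point. The optimised products have O9-C1 measuring 1.37 Å at the product end of the path and H9-O7 measuring 0.98 Å at the path's product end.

Lengths are one measure, and I want a second. The Wiberg bond orders come from GFN2-xTB. At the carbon I read an O9-C1 bond order of 0.32 at the saddle point and a C1-N8 bond order of 0.82. At the hydrogen I read an O9-H9 bond order of 0.37 and an H9-O7 bond order of 0.45.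

Now the energy. How large is the barrier, and where do the products stand?

The neural network potential OrbMol v2 supplied geometries and energies. The potential was built to copy ωB97M-V with def2-TZVPD. A small network taught on like steps at the potential's target DFT level adjusted the electronic energies and left the geometries unchanged. The measure is gas-phase electronic energy, from the minimum on the reactant side; in that minimum the molecules form one complex.

The computation gives an activation barrier of 9.3 kcal/mol. For the products I note an energy of reaction of -16.3 kcal/mol, from one end of the path to the other, the products staying together as one complex. The barrier counts from a single conformer and arrangement of the partners, and a lower one is not ruled out. Zero-point energy is missing from the electronic energies, while a hydrogen moves in this step. The path ends with the imidazole off the carbon, and a shallow adduct in between cannot be ruled out at the reference level.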